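Look first at which groups sit on the reacting atoms in `CO/[CH:6]=[CH:8]/[CH:2]=[CH2:9].C[C:1](C1CC1)=[S:3]>>CO[C@@H:6]1[CH:8]=[CH:2][CH2:9][C@@:1](C)(C2CC2)[S:3]1`. C6 carries the methoxy group at one end of the four-carbon chain, and C9, the other end, is a methylene end. C1 carries a methyl group and a cyclopropyl ring, and it is double-bonded to S3. As drawn, from left to right, this step is a hetero-Diels-Alder reaction of a diene with a thiocarbonyl compound. Two bonds form, C9-C1 and C6-S3, so a six-membered ring closes. C1-S3 drops to a single bond, as do C8-C6 and C9-C2, and C2-C8 rises to a double bond. The saddle point in the calculation is the exo one, with cyclopropyl as the reference group.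

How high is the climb to that saddle point, and what does any figure for it actually count? A chemist usually hears one barrier quoted, yet the same saddle point can carry several numbers, each of them correct. Unless the sentence names something else, read every energy as electronic energy at ωB97M-V/def2-TZVP on geometries from B3LYP-D3(BJ)/def2-SVP in the gas phase and every barrier as measured from the separated molecules. On that basis the step has a barrier of 13.5 kcal/mol at ωB97M-V/def2-TZVP//B3LYP-D3(BJ)/def2-SVP in the gas phase, in electronic energy, above the separated molecules.

What happens once the molecules are allowed to vibrate? The zero-point correction enters next, and the step now shows a barrier of 15.2 kcal/mol at ωB97M-V/def2-TZVP//B3LYP-D3(BJ)/def2-SVP in the gas phase, in electronic energy with zero-point energy, above the separated molecules. Thermal correction brings a barrier of 14.5 kcal/mol at ωB97M-V/def2-TZVP//B3LYP-D3(BJ)/def2-SVP in the gas phase, in enthalpy, above the separated molecules. The free energy of activation is the difference in free energy between the saddle point and the starting molecules, at a stated temperature and standard state. For this pair, the calculation places a barrier of 28.8 kcal/mol at ωB97M-V/def2-TZVP//B3LYP-D3(BJ)/def2-SVP in the gas phase, in free energy (harmonic, 1 atm), above the separated molecules. What does the treatment of the low modes do to that figure? It gives a barrier of 29.4 kcal/mol at ωB97M-V/def2-TZVP//B3LYP-D3(BJ)/def2-SVP in the gas phase, in free energy (low modes after Grimme, 1 atm), above the separated molecules. And the standard state? Going back to the harmonic modes, the switch brings a barrier of 26.9 kcal/mol at ωB97M-V/def2-TZVP//B3LYP-D3(BJ)/def2-SVP in the gas phase, in free energy (harmonic, 1 M), above the separated molecules. With the low modes treated as before, the switch brings a barrier of 27.5 kcal/mol at ωB97M-V/def2-TZVP//B3LYP-D3(BJ)/def2-SVP in the gas phase, in free energy (low modes after Grimme, 1 M), above the separated molecules.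

So far the method has stayed put. Now keep the geometries and swap only the method. One set of structures, the saddle point and the minima on both sides as optimised at B3LYP-D3(BJ)/def2-SVP, gives a barrier in electronic energy above the separated molecules in the gas phase of 7.1 kcal/mol at B3LYP-D3(BJ)/def2-SVP, 7.3 kcal/mol at B3LYP-D3(BJ)/6-31G(d), 13.9 kcal/mol at ωB97X-D/6-311+G(d,p), 15.4 kcal/mol at ωB97X-D/def2-TZVP and 13.5 kcal/mol at ωB97M-V/def2-TZVP. Each of these can also be read as a shift against the method that made the geometries. Taking them in turn, from B3LYP-D3(BJ)/def2-SVP to B3LYP-D3(BJ)/6-31G(d)//B3LYP-D3(BJ)/def2-SVP the barrier, counted from the separated molecules, moves by 0.2 kcal/mol: the two values count as about the same; both barriers are in electronic energy in the gas phase. On the same footing, from B3LYP-D3(BJ)/def2-SVP to ωB97X-D/6-311+G(d,p)//B3LYP-D3(BJ)/def2-SVP the barrier, counted from the separated molecules, rises by 6.8 kcal/mol; both barriers are in electronic energy in the gas phase. Likewise, from B3LYP-D3(BJ)/def2-SVP to ωB97X-D/def2-TZVP//B3LYP-D3(BJ)/def2-SVP the barrier, counted from the separated molecules, rises by 8.3 kcal/mol; both barriers are in electronic energy in the gas phase.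

Where does the step lead? The ring closure comes with a -21.0 kcal/mol reaction energy at B3LYP-D3(BJ)/def2-SVP in the gas phase, in electronic energy, between the minima at the two ends of the path. The same closure comes with a -26.2 kcal/mol reaction energy at ωB97M-V/def2-TZVP//B3LYP-D3(BJ)/def2-SVP in the gas phase, in electronic energy, between the minima at the two ends of the path.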